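`C/[CH:2]=[CH:3]/[CH:9]=[CH:5]/Cl.c1cc(C[CH:1]=[O:4])co1`

At the saddle point of this step the bonds change in a ring of six atoms, C1, O4, C2, C3, C9 and C5, and the reaction is `C/[CH:2]=[CH:3]/[CH:9]=[CH:5]/Cl.c1cc(C[CH:1]=[O:4])co1>>C[C@@H:2]1[CH:3]=[CH:9][C@H:5](Cl)[C@@H:1](Cc2ccoc2)[O:4]1`. As drawn, from left to right, this step is a hetero-Diels-Alder reaction of a diene with a heterodienophile. The saddle point is the exo one. The diene `C/[CH:2]=[CH:3]/[CH:9]=[CH:5]/Cl` carries a methyl group on C2 and a chlorine atom on C5. The aldehyde `[O:4]=[CH:1]Cc1ccoc1` has its carbonyl group in C1 and O4, and a methylene group links C1 to a furan ring.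

Two new bonds join the partners: C5-C1 forms and C2-O4 forms. C9-C3 rises to a double bond. C5-C9 drops to a single bond, C3-C2 drops to a single bond, and C1-O4 drops to a single bond. The product `C[C@@H:2]1[CH:3]=[CH:9][C@H:5](Cl)[C@@H:1](Cc2ccoc2)[O:4]1` holds a ring with five carbon atoms and one oxygen atom, with the methyl group on C2, the chlorine atom on C5 and the furan-bearing methylene group on C1.

The saddle point and the minima on both sides were optimised at B3LYP-D3(BJ)/def2-SVP in the gas phase. Every other level here is a single point on those structures. How high is the barrier at the geometry's own level? What does each single point give, and how far does each stand from that first value?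

Unless something else is named, an energy here is an electronic energy at B3LYP-D3(BJ)/def2-SVP in the gas phase and a barrier is counted from the separated molecules. At the geometry's own level the calculation gives a 14.3 kcal/mol barrier above the separated molecules, in electronic energy at B3LYP-D3(BJ)/def2-SVP in the gas phase. The first single point yields a 25.6 kcal/mol barrier above the separated molecules, in electronic energy at B3LYP/6-31G(d)//B3LYP-D3(BJ)/def2-SVP in the gas phase. A change of functional on that basis set brings a 17.1 kcal/mol barrier above the separated molecules, in electronic energy at M06-2X/6-31G(d)//B3LYP-D3(BJ)/def2-SVP in the gas phase. That functional on another basis set comes out at a 21.0 kcal/mol barrier above the separated molecules, in electronic energy at M06-2X/def2-TZVP//B3LYP-D3(BJ)/def2-SVP in the gas phase. The series closes with a further functional on the basis set of the geometry's own level, and the result is an 18.3 kcal/mol barrier above the separated molecules, in electronic energy at ωB97X-D/def2-SVP//B3LYP-D3(BJ)/def2-SVP in the gas phase.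

Now the reaction energies, in the same order of levels. The geometry's own level gives a -29.3 kcal/mol reaction energy between the separate, relaxed molecules of the two sides, in electronic energy at B3LYP-D3(BJ)/def2-SVP in the gas phase. The first single point yields a -19.8 kcal/mol reaction energy between the separate, relaxed molecules of the two sides, in electronic energy at B3LYP/6-31G(d)//B3LYP-D3(BJ)/def2-SVP in the gas phase. The second brings a -35.7 kcal/mol reaction energy between the separate, relaxed molecules of the two sides, in electronic energy at M06-2X/6-31G(d)//B3LYP-D3(BJ)/def2-SVP in the gas phase. The third comes out at a -29.8 kcal/mol reaction energy between the separate, relaxed molecules of the two sides, in electronic energy at M06-2X/def2-TZVP//B3LYP-D3(BJ)/def2-SVP in the gas phase. The fourth gives a -34.2 kcal/mol reaction energy between the separate, relaxed molecules of the two sides, in electronic energy at ωB97X-D/def2-SVP//B3LYP-D3(BJ)/def2-SVP in the gas phase.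

What remains is the distance of each barrier from the geometry's own level. First, in electronic energy in the gas phase, the change from B3LYP-D3(BJ)/def2-SVP to B3LYP/6-31G(d)//B3LYP-D3(BJ)/def2-SVP raises the barrier, counted from the separated molecules, by 11.3 kcal/mol. Next, in electronic energy in the gas phase, the change from B3LYP-D3(BJ)/def2-SVP to M06-2X/6-31G(d)//B3LYP-D3(BJ)/def2-SVP raises the barrier, counted from the separated molecules, by 2.8 kcal/mol. Then, in electronic energy in the gas phase, the change from B3LYP-D3(BJ)/def2-SVP to M06-2X/def2-TZVP//B3LYP-D3(BJ)/def2-SVP raises the barrier, counted from the separated molecules, by 6.7 kcal/mol. Finally, in electronic energy in the gas phase, the change from B3LYP-D3(BJ)/def2-SVP to ωB97X-D/def2-SVP//B3LYP-D3(BJ)/def2-SVP raises the barrier, counted from the separated molecules, by 4.0 kcal/mol.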